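`F[C@@:2]1(CC2CCCC2)[N:7]=[N:9]1`

The bonds that have to break are C2-N7 and C2-N9, and the drawn reaction is `F[C@@:2]1(CC2CCCC2)[N:7]=[N:9]1>>F[C:2]CC1CCCC1.[N:7]#[N:9]`. These two are the bonds marked as breaking, and the drawing marks none as forming. Between N7 and N9 a bond stands on both sides, drawn double in the reactant and triple in the product. The step drawn here, read from left to right, is a loss of dinitrogen from a diazirine to a carbene.

The reactant holds a three-membered ring of one carbon atom and two nitrogen atoms. Outside the ring, C2 bears a fluorine atom and a methylene group, and that methylene group links to a cyclopentane ring. N7 and N9 carry no further substituent. They stay bonded to each other and leave as the dinitrogen molecule, while C2 keeps the fluorine atom and the methylene group and ends up as the two-coordinate carbon of the carbene.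

The optimised ring has C2-N7 at 1.44 Å at the reactant end of the path and C2-N9 at 1.44 Å. What happens to these two bonds on the way to the saddle point? Does the path pass through an intermediate, with one nitrogen atom still attached to the carbon, or is there a single passage from ring to products? In the calculation, along the path the bonds change in one stage. How long are the two bonds at the top of that passage, and do they stretch by the same amount? The saddle point shows lengths of 1.72 Å for C2-N7 and 2.03 Å for C2-N9 at the transition state.

Lengths alone leave open how much bonding survives there. Charges are IAO charges and bond orders are Wiberg bond orders in the IAO basis, at B3LYP-D3(BJ)/def2-SVP. The bond order of C2-N9 at the transition state, 0.54, is smaller than that of C2-N7, 0.67. Measured against the product, C2-N7 has covered 31% of the way to its product bond order at the transition state, and C2-N9 has covered 44% of the way to its product bond order. The calculation assigns the two bonds a synchronicity of 0.82 at the transition state. Between the two nitrogen atoms the same structure has an N7-N9 bond order of 2.35 at the transition state.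

Where does this point lie between ring and products? The two breaking bonds have made 37% of their change in bond order on average at the transition state. The transition state is early.

What happens to the charge on C2 as the ring opens? The computed path runs from C2 with a charge of 0.43 e at the reactant end of the path to C2 with a charge of 0.23 e at the transition state.

How high is the climb to this structure, and where does the step end? What follows is electronic energy at ωB97M-V/def2-TZVP on geometries from B3LYP-D3(BJ)/def2-SVP in the gas phase wherever nothing else is named, with each barrier counted from the reactant at its lowest located minimum. The calculation gives a barrier of 37.3 kcal/mol at ωB97M-V/def2-TZVP//B3LYP-D3(BJ)/def2-SVP in the gas phase, in electronic energy, above the reactant at its lowest located minimum. The step closes, as computed, with a reaction energy of 7.9 kcal/mol at ωB97M-V/def2-TZVP//B3LYP-D3(BJ)/def2-SVP in the gas phase, in electronic energy, between the separate, relaxed molecules of the two sides.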